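Question: for the fragmentation `C=[C:5]([C:3](N)=O)/[CH:9]=[C:7](/N)[CH3:4]>>C=[C:5]=[CH:9][C:7](N)=[CH2:4].N[CH:3]=O`, how high is the barrier, how long are the two bonds to the moving hydrogen at the transition state, and where on the path does the transition state lie?

On seeing the structures, the forecaster pictured a hydrogen shift around a ring of six atoms. The drawn structures show what has to happen. H4 sits on the methyl carbon C4 of the reactant `C=[C:5](/[CH:9]=[C:7](\[CH3:4])N)[C:3](N)=O`, and in the products it sits on the carbonyl carbon C3 of `N[CH:3]=O`. C4-H4 breaks, C3-H4 forms, and C3-C5 breaks, which sets the amide fragment free. In the carbon fragment `C=[C:5]=[CH:9][C:7](=[CH2:4])N`, C4-C7 rises to a double bond, C7-C9 drops to a single bond, and C5-C9 rises to a double bond. C5 then carries two double bonds.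

On the barrier, the forecaster reasoned that hydrogen shifts through an all-carbon ring of this size would be costly. It thought the bond between the two trigonal carbons would be no weak one. The forecaster argued that the amino group on C7 should push electron density toward C4 (a mistake, as in the reactant it donates to C9, not to the saturated C4), and that such a push should make the departing hydrogen hydride-like. It reasoned that such a hydrogen should pass readily to the carbonyl carbon, and that the barrier should be moderated by this.

On the geometry, the forecaster expected the hydrogen to stand roughly midway between its two carbons. It expected the new bond to the carbonyl carbon to be slightly the longer of the two, because it thought the carbon-carbon cleavage would trail the motion of the hydrogen. From that position of the hydrogen, the forecaster concluded that the transition state would be central.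

Now the calculation, geometry before energy. The reacting atoms form a ring of six atoms at the saddle point, and the path has a single stage. The calculation starts from a C4-H4 distance of 1.10 Å at the reactant end of the path and a C3-C5 distance of 1.52 Å. At the saddle point it gives C3-H4 at 1.33 Å and C4-H4 at 1.46 Å and C3-C5 at 2.19 Å at the transition state. Of the two bonds to the hydrogen, C4-H4 at the transition state, 1.46 Å, is longer than C3-H4, 1.33 Å. The guess that the new bond would be the longer of the two does not hold. The new bond ends as a C3-H4 distance of 1.12 Å at the product end of the path.

How far have the bonds changed at that point? A word on definitions is needed here: the charges are IAO charges and the bond orders are of Wiberg's kind, in the IAO basis, at B3LYP-D3(BJ)/def2-SVP. On that scale, C3-H4 has made 56% of its change in bond order at the transition state, and C4-H4 has made 59% of its change in bond order. For the pair of bonds to the hydrogen, C4-H4 and C3-H4 are about equally far along at the transition state. For the carbon-carbon bond, C3-C5 has made 69% of its change in bond order at the transition state. On this measure the carbon-carbon cleavage leads the motion of the hydrogen, so the guess that it would trail does not hold. Over all of them, the three forming and breaking bonds have made 62% of their change in bond order on average, and the calculation gives a synchronicity of 0.94 at the transition state. In the carbon chain it gives a bond order of 1.33 for C4-C7 at the transition state, a bond order of 1.33 for C7-C9 and a bond order of 1.46 for C5-C9.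

What charge does the moving hydrogen carry? The calculation gives a charge of 0.14 e on H4 at the reactant end of the path and a charge of 0.13 e on H4 at the transition state. On these charges the guess of a hydride-like hydrogen does not hold, as H4 stays positive and almost unchanged. The carbonyl carbon that receives it has a charge of 0.42 e on C3 at the reactant end of the path and a charge of 0.31 e on C3 at the transition state.

The energies come next, and their convention is stated once: what follows is electronic energy at ωB97M-V/def2-TZVP on geometries from B3LYP-D3(BJ)/def2-SVP in the gas phase wherever nothing else is named, with each barrier counted from the minimum at the reactant end of the path. For the climb, the same saddle point gives a barrier in electronic energy above the minimum at the reactant end of the path in the gas phase of 74.0 kcal/mol at B3LYP-D3(BJ)/def2-SVP, 79.2 kcal/mol at M06-2X/def2-TZVP and 79.8 kcal/mol at ωB97M-V/def2-TZVP. Across the whole step the calculation gives a reaction energy of 36.3 kcal/mol in electronic energy between the minima at the two ends of the path at ωB97M-V/def2-TZVP//B3LYP-D3(BJ)/def2-SVP in the gas phase.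

The verdicts go item by item. On the barrier: the blind forecast of 43.0 kcal/mol for the barrier in electronic energy above the minimum at the reactant end of the path at ωB97M-V/def2-TZVP//B3LYP-D3(BJ)/def2-SVP in the gas phase came out 36.8 kcal/mol too low. On the forming bond to hydrogen: the blind forecast of 1.42 Å for C3-H4 at the transition state came out 0.09 Å too long, which counts as a hit. On the breaking bond to hydrogen: the forecast of 1.38 Å for C4-H4 came out 0.08 Å too short, which counts as a hit. On the place of the transition state along the path: the blind forecast that the transition state would be central does not hold: the transition state is late.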